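`Brc1ccc([C:5]#[N+:4][N-:7][C:9](c2ccccc2)=[O:3])cc1`

The bond to be made is C5-O3, no bond is broken outright, and three bonds change their order, N7-C9, C5-N4 and C9-O3, in the reaction `Brc1ccc([C:5]#[N+:4][N-:7][C:9](c2ccccc2)=[O:3])cc1>>Brc1ccc(-[c:5]2[o:3][c:9](-c3ccccc3)[n:7][n:4]2)cc1`. The step drawn here, read from left to right, is a ring closure of an N-acyl nitrile imine to a 1,3,4-oxadiazole.

In the reactant, `[O:3]=[C:9]([N-:7][N+:4]#[C:5]c1ccc(Br)cc1)c1ccccc1`, the labelled atoms run as an open chain from C5 through N4 and N7 to C9, with O3 on C9 at the far end of that chain. C5 carries a bromophenyl group, with the bromine para to C5, and is triply bonded to N4. N4 bears a formal positive charge. N7, singly bonded to N4, bears a formal negative charge, and the molecule as a whole is neutral. N7 is also singly bonded to C9, which carries an unsubstituted phenyl group and is doubly bonded to O3, the carbonyl oxygen. C5 and O3 share no bond in this structure. None of the five labelled atoms carries a hydrogen: all the hydrogens stand on the two benzene rings, on both sides of the reaction.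

The new bond C5-O3 joins the two ends of the chain. C9-O3 drops to a single bond, N7-C9 rises to a double bond, and C5-N4 drops from a triple bond to a ring bond. The product, `Brc1ccc(-[c:5]2[n:4][n:7][c:9](-c3ccccc3)[o:3]2)cc1`, holds a new five-membered ring of C5, N4, N7, C9 and O3 and carries no formal charges; the bromophenyl group stays on C5 and the phenyl group on C9, and O3 now bridges these two carbons.

B3LYP-D3(BJ)/def2-SVP, gas phase, for energies, geometries and harmonic frequencies alike; in this class one molecule passes through the saddle point, and both barriers count from the reactant at its lowest located minimum. Zero-point energy is what a molecule's vibrations keep at absolute zero; a barrier takes in its change from starting point to saddle point. This reaction's barrier: 6.3 kcal/mol in electronic energy, 5.9 kcal/mol with zero-point energy; the correction is -0.4 kcal/mol. Four in five of 97 counted reactions of the class show a correction from -0.5 kcal/mol to -0.3 kcal/mol, median -0.4 kcal/mol. Taking 0.4 kcal/mol off the electronic barrier of each of these reactions gave the one with zero-point energy to within 0.1 kcal/mol in at least four cases in five: the margin to keep. For this reaction the median correction gives 5.9 kcal/mol, the computed barrier 5.9 kcal/mol: a gap of 0.0 kcal/mol, inside the margin.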